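`CC(C)/[CH:4]=[S+:1]/[O-:9].C1CC([CH:5]=[CH2:3])C1`

Reading the drawings first: the sulfine `CC(C)/[CH:4]=[S+:1]/[O-:9]` carries an isopropyl group on C4, with S1 in the middle of the dipole and O9 at its end. The alkene partner has a free methylene end at C3 and a substituted carbon at C5. In one member that partner is `C1CC([CH:5]=[CH2:3])C1`, with a cyclobutyl group on C5. In the other it is `c1coc([CH:5]=[CH2:3])c1`, with a 2-furyl group on C5. The one change therefore sits directly on an atom that gains a bond.

The cyclobutyl member as drawn is `CC(C)/[CH:4]=[S+:1]/[O-:9].C1CC([CH:5]=[CH2:3])C1>>CC(C)[C@@H:4]1[S:1][O:9][C@H:5](C2CCC2)[CH2:3]1`, and the 2-furyl member is `CC(C)/[CH:4]=[S+:1]/[O-:9].c1coc([CH:5]=[CH2:3])c1>>CC(C)[C@@H:4]1[S:1][O:9][C@H:5](c2ccco2)[CH2:3]1`. Two bonds form, C4-C3 and O9-C5. C3-C5 drops to a single bond, and C4-S1 drops to a single bond as well.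

Now for what one would expect from the structures alone. The forecaster reasoned that the 2-furyl ring would conjugate with C5 and spread out whatever charge or unpaired character might build there. It also reasoned that this ring would raise the occupied frontier orbital of the alkene and give a better match to the empty orbital of the dipole. The forecaster judged that a saturated cyclobutyl ring could offer slight donation and no conjugation at C5. The forecaster expected the 2-furyl member to have the lower barrier, with conjugation at C5 as the main part of a gap whose size it also guessed.

Barriers are counted from the separated molecules; unless something else is named they are given in electronic energy, in the gas phase, at ωB97M-V/def2-TZVP//B3LYP-D3(BJ)/def2-SVP. The blind forecast that the 2-furyl member would have the lower barrier holds: the barrier in electronic energy above the separated molecules at ωB97M-V/def2-TZVP//B3LYP-D3(BJ)/def2-SVP in the gas phase for the cyclobutyl member, 17.7 kcal/mol, is higher than that for the 2-furyl member, 13.9 kcal/mol. On the size of the gap, the blind forecast of 3.0 kcal/mol for the gap by which the 2-furyl member would lie below the other, both barriers taken in electronic energy above the separated molecules at ωB97M-V/def2-TZVP//B3LYP-D3(BJ)/def2-SVP in the gas phase, came out 0.8 kcal/mol too small, which counts as a hit. Read from one member to the other, the barrier in electronic energy above the separated molecules at ωB97M-V/def2-TZVP//B3LYP-D3(BJ)/def2-SVP in the gas phase of the cyclobutyl member lies 3.8 kcal/mol above that of the 2-furyl member.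

Now each transition state, one bond at a time. By bond order is meant the Wiberg bond order in the IAO basis, at B3LYP-D3(BJ)/def2-SVP. The group stands on C5. The bond to ask about next is O9-C5. O9-C5 at the transition state of the 2-furyl member, 2.75 Å, is longer than that bond at the transition state of the cyclobutyl member, 2.30 Å. Its partner bond comes next. C4-C3 at the transition state of the 2-furyl member, 2.11 Å, is shorter than that bond at the transition state of the cyclobutyl member, 2.18 Å.

Now the progress of the bonds. At the transition state of the 2-furyl member, C4-C3 is further along than O9-C5. Next to that, the two forming bonds have made 28% of their change in bond order on average at the transition state of the 2-furyl member, while the two forming bonds have made 33% of their change in bond order on average at the transition state of the cyclobutyl member. The transition state is early in both members. On how evenly the two forming bonds move, the synchronicity at the transition state of the cyclobutyl member, 0.80, is larger than that at the transition state of the 2-furyl member, 0.44.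

The step ends at the five-membered ring of `CC(C)[C@H]1C[C@@H](C2CCC2)OS1` in one member and `CC(C)[C@H]1C[C@@H](c2ccco2)OS1` in the other. The reaction energy in electronic energy between the separate, relaxed molecules of the two sides at ωB97M-V/def2-TZVP//B3LYP-D3(BJ)/def2-SVP in the gas phase for the 2-furyl member, -32.8 kcal/mol, is higher than that for the cyclobutyl member, -39.0 kcal/mol. A second pair of barriers belongs in these notes too: the barrier in electronic energy above the separated molecules at B3LYP-D3(BJ)/def2-SVP in the gas phase for the 2-furyl member, 3.0 kcal/mol, is lower than that for the cyclobutyl member, 6.7 kcal/mol.

Does the C4-C3 distance go along with the barrier here?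

In this pair the lower barrier in electronic energy above the separated molecules at ωB97M-V/def2-TZVP//B3LYP-D3(BJ)/def2-SVP in the gas phase goes with the shorter C4-C3 distance at the transition state.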